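`O=C/[CH:6]=[CH:3]\[CH2:1][O:8][C:2]#[N:9]>>O=C[C@H:6]([N:9]=[C:2]=[O:8])[CH:3]=[CH2:1]`

`C1CCC(/[CH:6]=[CH:3]\[CH2:1][O:8][C:2]#[N:9])C1>>C1CCC([C@@H:6]([N:9]=[C:2]=[O:8])[CH:3]=[CH2:1])C1`

The two reactions drawn here belong to one class: read from left to right, each is a [3,3]-sigmatropic rearrangement of an allylic cyanate or thiocyanate to an isocyanate or isothiocyanate.

The single change between the two structures is the group on C6: a formyl group in the formyl member, a saturated five-membered carbon ring in the cyclopentyl member. The rest of the drawing is shared. Each reactant is an allylic cyanate, built on the carbon chain C1, C3, C6, with a double bond between C3 and C6. C1 is a methylene carbon carrying O8, and O8 is bonded to C2, the carbon of the cyano group, which is triple-bonded to N9. In both reactions N9-C6 forms and O8-C1 breaks. Around those two changes, C3-C6 drops to a single bond, C1-C3 rises to a double bond, C2-O8 rises to a double bond, and N9-C2 drops to a double bond. The varied group therefore stands directly on a reacting atom: C6 gains the new bond to nitrogen and keeps its hydrogen and its group, ending as a stereocentre. The products are isocyanates. In each, C6 bears a vinyl group ending in C1, the isocyanate nitrogen N9, and the group that came with the member: formyl in one, cyclopentyl in the other.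

Both members' barriers are counted from the reactant at its lowest located minimum; the kind of energy and the level stay the same throughout: electronic energy, at B3LYP-D3(BJ)/def2-SVP; at 1.0 kcal/mol or less a gap counts as too close to call; both media are asked on one set of geometries, optimised in the gas phase.

The barriers in the gas phase are 16.4 kcal/mol for the formyl member and 15.0 kcal/mol for the cyclopentyl member: the two lie 1.4 kcal/mol apart, and the cyclopentyl member has the lower barrier.

In a conductor-like polarizable continuum model of toluene the barrier is 16.6 kcal/mol for the formyl member and 13.9 kcal/mol for the cyclopentyl member: the two lie 2.7 kcal/mol apart, and the cyclopentyl member has the lower barrier.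

From the gas phase to the conductor-like model of toluene the formyl member's barrier moves by +0.2 kcal/mol and the cyclopentyl member's by -1.1 kcal/mol; taken as the cyclopentyl member's barrier less the formyl member's, the gap is -1.4 kcal/mol in the gas phase and -2.7 kcal/mol in the conductor-like model of toluene, a move of 1.3 kcal/mol.

Across 206 counted pairs of 148 reactions in this class, a gap moves by 0.4 kcal/mol in the median where a barrier moves by 0.6 kcal/mol (sizes alone), and by 1.1 kcal/mol or less in eight pairs of ten; counted over the 141 pairs whose gap is called in the gas phase: the same order in the conductor-like model of toluene in 137, the other order in none, too close to call in 4; the count holds this pair too.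

If a further pair of this class is in question, the gap in the gas phase stands for the gap in the conductor-like model of toluene, give or take 1.1 kcal/mol in eight cases of ten; a barrier by itself moves by 0.6 kcal/mol in the median, more than a gap (0.4 kcal/mol) but less than twice as far; what is counted is how the change of medium carries through a pair, not the error of the continuum model.

This pair's own move of the gap, 1.3 kcal/mol, lies beyond the 1.1 kcal/mol of eight in ten; the order of the two holds, with the cyclopentyl member the lower in the gas phase as in the conductor-like model of toluene.

How often such an estimate holds was counted on some computed cases of the class; for further cases it may hold less often.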